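`C[CH2:8][N:4](O)[CH:6](C)[CH:3]=[CH2:9]`

Let us start with what sits around the nitrogen. N4 carries a hydroxyl group and two carbon arms. C8 belongs to an ethyl arm and bears H8, while C6 bears a methyl group and the alkene carbon C3, which is double-bonded to the terminal carbon C9. Here is the reaction on the board: `C[CH2:8][N:4](O)[CH:6](C)[CH:3]=[CH2:9]>>C/[CH:6]=[CH:3]\[CH3:9].C/[CH:8]=[N:4]/O`. The right side holds two molecules, `C/[CH:6]=[CH:3]\[CH3:9]` with C6, C3 and C9, and `C/[CH:8]=[N:4]/O` with C8 and N4. The hydroxyl group stays on N4 on both sides of the arrow, and the methyl group stays on C6.

Reading the two sides against each other, C9-H8 forms, C8-H8 breaks and N4-C6 breaks. C8-N4 rises to a double bond, C6-C3 rises to a double bond, and C9-C3 drops to a single bond. H8, C8, N4, C6, C3 and C9 are the six atoms of the ring at the transition state.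

The forecaster reasoned that hydrogen transfer between two carbons would be demanding. It argued that the cost would lie in breaking a carbon-hydrogen bond and a nitrogen-carbon bond at once. The forecaster reasoned that the hydrogen would have to leave C8 before it could be attached to C9, so C8-H8 would change earlier than C9-H8. The transition state should lie roughly midway because bond breaking would dominate the energetics. The forecaster expected a single stage with one transition state and no intermediate.

Now we walk the path. Unless something else is named, an energy here is an electronic energy at B3LYP-D3(BJ)/def2-SVP in the gas phase, and a barrier is counted from the minimum at the reactant end of the path. The bond orders are of Wiberg's kind, in the IAO basis.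

We put H8 and the N4-C6 bond under watch: 4% into the stretch of the path in which the bonds change, the electronic energy at B3LYP-D3(BJ)/def2-SVP in the gas phase stands at 15.4 kcal/mol above the minimum at the reactant end of the path; C9-H8 is 2.03 Å long (bond order 0.04), C8-H8 is 1.11 Å long (0.90), N4-C6 is 1.65 Å long (0.87).

Where does the transition state lie? The transition state lies at 58% of the stretch of the path in which the bonds change. The blind forecast that the transition state would be central holds: judged by how far the bond changes have come, the transition state is central.

Now for the height of that saddle. The climb comes out as a 40.2 kcal/mol barrier in electronic energy above the minimum at the reactant end of the path at B3LYP-D3(BJ)/def2-SVP in the gas phase. Beside it we write a 48.9 kcal/mol barrier in electronic energy above the minimum at the reactant end of the path at ωB97M-V/def2-TZVP//B3LYP-D3(BJ)/def2-SVP in the gas phase. Back to the first of these two barriers: the blind forecast of 35.0 kcal/mol for the barrier in electronic energy above the minimum at the reactant end of the path at B3LYP-D3(BJ)/def2-SVP in the gas phase came out 5.2 kcal/mol too low.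

Do the three bonds at H8 and N4 change together or one after the other? N4-C6 is half changed at 52% of the stretch of the path in which the bonds change; C8-H8 is half changed at 60% of that stretch; C9-H8 is half changed at 61% of that stretch.

And how do the two bonds to H8 stand at the saddle? At the transition state, C8-H8 and C9-H8 are about equally far along. As for the sequence of these two bonds, the blind forecast that C8-H8 would change before C9-H8 along the path stays open: the calculation does not settle it. The forecast that the path would run in one stage holds: along the path the bonds change in one stage.

On the other side of the saddle we return to H8, C8, C9 and N4: 75% into the stretch of the path in which the bonds change, the electronic energy at B3LYP-D3(BJ)/def2-SVP in the gas phase stands at 28.4 kcal/mol above the minimum at the reactant end of the path; C9-H8 is 1.14 Å long (bond order 0.80), C8-H8 is 1.71 Å long (0.13), N4-C6 is 2.22 Å long (0.16).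

The point at 75% of that stretch is not the path's end: its energy stands 33.8 kcal/mol above the minimum at the product end of the path. Overall the calculation gives a -5.4 kcal/mol reaction energy in electronic energy between the minima at the two ends of the path at B3LYP-D3(BJ)/def2-SVP in the gas phase.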